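`c1ccc(-[c:2]2nc[cH:4][n:3][n:7]2)cc1.C[C:5]#[C:1]Br`

The bonds to be made are C2-C5 and C4-C1, and the bonds to be broken are C2-N7 and N3-C4, in `c1ccc(-[c:2]2nc[cH:4][n:3][n:7]2)cc1.C[C:5]#[C:1]Br>>C[c:5]1[c:2](-c2ccccc2)nc[cH:4][c:1]1Br.[N:3]#[N:7]`.

As drawn, from left to right, this step is a Diels-Alder reaction of a triazine or pyridazine with an alkyne in which dinitrogen leaves in the same kinetic step.

From the saddle point the path followed at this level leads down to the aromatic ring and dinitrogen and passes the bicyclic adduct's geometry without stopping at a minimum.

What are the two molecules? `c1ccc(-[c:2]2nc[cH:4][n:3][n:7]2)cc1` is a triazine with a phenyl group: a six-membered ring of three nitrogen and three carbon atoms. From C2 the ring runs through an unlabelled nitrogen, an unlabelled carbon that bears hydrogen, then C4, N3 and N7, and back to C2. `C[C:5]#[C:1]Br` is an alkyne of three carbon atoms, with its triple bond between C5 and C1.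

What sits at the reacting atoms? C2 carries the phenyl group and stands between N7 and the unlabelled ring nitrogen. C4 carries a hydrogen atom. C5 carries a methyl group, and C1 carries a bromine atom.

Which atoms of the ring take up the alkyne? C2 and C4 stand opposite each other across the ring, with N3 and N7 on one side and the two unlabelled atoms on the other. C5 bonds to C2, and C1 bonds to C4.

What is lost? Breaking C2-N7 and N3-C4 cuts N3 and N7 out of the ring as `N#N`, a molecule in which these two atoms share a triple bond.

What is new? `C[c:5]1[c:1](Br)[cH:4]cn[c:2]1-c1ccccc1` is a pyridine ring that holds C5 and C1 as neighbouring ring carbons, with the methyl group on C5 and the bromine atom on C1.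

The two barriers told here count from the separated molecules; in this class two molecules meet at the saddle point; all at B3LYP-D3(BJ)/def2-SVP in the gas phase, the geometries and harmonic frequencies too.

The energy that vibrations keep at absolute zero, the zero-point energy, differs between starting point and saddle point: that difference is added to the electronic barrier.

The electronic barrier of this step, 19.8 kcal/mol, becomes 20.4 kcal/mol with zero-point energy: the correction amounts to +0.6 kcal/mol.

Four in five of 40 counted steps of the class show a correction from +0.4 kcal/mol to +1.1 kcal/mol, median +0.7 kcal/mol; this step's correction lies inside that range.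

With only the electronic barrier of a further step in hand: add 0.7 kcal/mol, keep 0.4 kcal/mol as margin; at least four of five counted steps lay inside.

Applied here the rule yields 20.5 kcal/mol, the calculation 20.4 kcal/mol; that leaves 0.1 kcal/mol, which is inside the margin.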